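`[CH:5]#[CH:2].C1CC([S:8][OH:4])C1>>C1CC([S@:8]([CH:2]=[CH2:5])=[O:4])C1`

`[CH:5]#[CH:2].c1coc([S:8][OH:4])c1>>c1coc([S@@:8]([CH:2]=[CH2:5])=[O:4])c1`

As drawn, from left to right, either reaction is a syn addition of a sulfenic acid to an alkyne over five centres, giving the vinyl sulfoxide.

One change only: the group on S8 is cyclobutyl in the cyclobutyl member and 2-furyl in the 2-furyl member. The cyclobutyl group is a saturated ring of four carbons. The 2-furyl group is a five-membered ring of four carbons and one oxygen, attached through the carbon next to that oxygen. Everything else is shared. The alkyne has C2 and C5 joined by a triple bond, with one hydrogen on each. The sulfenic acid has S8 carrying the group and O4, with H4 on O4. In both members C2-S8 forms, C5-H4 forms and O4-H4 breaks, while C5-C2 drops to a double bond. The changed group sits directly on S8, an atom that gains a bond. Each product is a vinyl sulfoxide: S8 holds the group, a double-bonded O4 and the vinyl unit through C2, and H4 ends on C5, the methylene end.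

At 1.0 kcal/mol or less a gap counts as too close to call; the numbers compared are electronic energies at B3LYP-D3(BJ)/def2-SVP; the geometries come from the gas phase for both media; for either member a barrier is the height above the separated molecules. In the gas phase the barrier is 7.5 kcal/mol for the cyclobutyl member and 12.0 kcal/mol for the 2-furyl member, a gap of 4.5 kcal/mol with the cyclobutyl member as the lower. For the cyclobutyl member the barrier in a conductor-like polarizable continuum model of acetonitrile is 10.8 kcal/mol, for the 2-furyl member it is 16.0 kcal/mol; the cyclobutyl member's is the lower by 5.2 kcal/mol. From the gas phase to the conductor-like model of acetonitrile the cyclobutyl member's barrier moves by +3.3 kcal/mol and the 2-furyl member's by +4.0 kcal/mol; the 2-furyl member's barrier less the cyclobutyl member's makes a gap of +4.5 kcal/mol before the change and of +5.2 kcal/mol after, a move of 0.7 kcal/mol. Over 212 counted pairs, made of 169 reactions of this class, by size, the median move is 2.8 kcal/mol for a barrier and 0.3 kcal/mol for a gap, and eight gaps of ten move by 0.8 kcal/mol or less; among the 99 pairs with a called gap in the gas phase the order is the same in the conductor-like model of acetonitrile for 84, the other way round for none and too close to call for 15; the count takes in this pair too. Should a further pair of this class come up, the gap in the conductor-like model of acetonitrile is usually found within 0.8 kcal/mol of the gap in the gas phase; against a gap's 0.3 kcal/mol, a barrier's own median move is 2.8 kcal/mol: twice as much or more; how true the continuum model is lies outside these numbers. The gap of this pair moves by 0.7 kcal/mol, which lies within the 0.8 kcal/mol that covers eight cases of ten; the cyclobutyl member has the lower barrier in the gas phase and in the conductor-like model of acetonitrile alike: the order holds.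

How often such an estimate holds was counted on some computed cases of the class; for further cases it may hold less often.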